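Student: When this nitrone meets propyne, what really happens at the transition state, and what does the step cost?

Tutor: All that I quote comes from B3LYP-D3(BJ)/def2-SVP in the gas phase, so read each number as what this model gives. Now to the structures. The nitrone is `C/[CH:3]=[N+:9](/C)[O-:6]`: C3 is doubly bonded to N9, C3 and N9 each carry a methyl group, N9 has the formal positive charge and O6 the formal negative one. The alkyne is `C[C:8]#[CH:5]`: C5 is the end that bears hydrogen, and C8 is the end that bears the methyl group. The product is `C[C@H:3]1[N:9](C)[O:6][C:8](C)=[CH:5]1`.

Compare the two sides. C3-C5 forms and O6-C8 forms, so a ring of five atoms closes through C3, N9, O6, C8 and C5. C3-N9 drops to a single bond. Within the alkyne, C5-C8 goes from triple as drawn to double as drawn. In the ring, the methyl group of the alkyne ends up on the carbon next to oxygen.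

That leaves questions which the drawing cannot answer. How close are the two pairs of atoms at the saddle point? Is there a stop along the way? And how much of the old bonding is still there?

On the distances, the calculation finds C3-C5 at 2.18 Å and O6-C8 at 2.18 Å at the transition state. For scale, the finished ring has C3-C5 at 1.51 Å at the product end of the path and O6-C8 at 1.37 Å. By bond order, the Wiberg bond order (IAO basis) of C3-C5 at the transition state, 0.34, is larger than that of O6-C8, 0.28. As a joint measure this level gives a mean progress of 31% over the two forming bonds (by Wiberg bond order) at the transition state, along with a synchronicity of 0.87 at the transition state. As for a stop along the way, the path runs in one stage.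

What of the old bonds? At the same point the calculation shows C3-N9 with a Wiberg bond order (IAO basis) of 1.36 at the transition state and C5-C8 with a Wiberg bond order (IAO basis) of 2.49.

So where between the two ends does this geometry lie? According to the calculation, this is an early transition state.

Only now the energies. The climb comes out as a barrier of 17.2 kcal/mol in electronic energy above the complex of the two partners. And where does the step end? This level gives a reaction energy of -41.4 kcal/mol in electronic energy.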